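Student: Which bonds change when this ketene and this alkene combine, and what sits at the atoms that react?

Tutor: Read the groups at the reacting atoms straight from the drawing: `CO[CH:1]=[C:3]=O.C1CO[CH:2]=[CH:6]C1>>CO[C@@H:1]1[C:3](=O)[C@H:2]2OCCC[C@@H:6]12`. As drawn, from left to right, this step is a [2+2] cycloaddition of a ketene with an alkene to a cyclobutanone. The ketene is the smaller molecule on the left. Its C1 carries a methoxy group and one hydrogen, and a double bond joins C1 to C3, which also has a double bond to its own oxygen. The alkene is a six-membered ring of five carbons and one oxygen, with a double bond between C2 and C6. The ring oxygen sits directly on C2, a ring methylene sits on C6, and each of these two carbons carries one hydrogen. On the right stands one molecule, a cyclobutanone whose four ring atoms are C1, C3, C2 and C6, fused to the six-membered ring through the shared bond C2-C6. Two bonds form. C1-C6 joins the carbon bearing the methoxy group to the carbon bearing the ring methylene. C3-C2 joins the carbonyl carbon to the carbon bearing the ring oxygen. C1-C3 drops to a single bond, and C2-C6 drops to a single bond. The product is drawn with a defined configuration at C1, C2 and C6. The class is one in which two molecules become one; for both reaction energies the reactant side's energy is taken off the product side's: a difference between the separate, relaxed molecules of the two sides; the level is B3LYP-D3(BJ)/def2-SVP in the gas phase, for geometries and harmonic frequencies too. This step's reaction energy is -30.2 kcal/mol in electronic energy and -26.4 kcal/mol with zero-point energy: a correction of +3.8 kcal/mol. The correction is a change in zero-point energy, the energy that every vibration keeps even at absolute zero: one molecule made from two has more vibrations than the two had together. Over 22,029 computed steps of every class in which two molecules become one (up to 28 non-hydrogen atoms), the middle one of the corrections is +4.5 kcal/mol; four in five stay between +3.4 kcal/mol and +5.6 kcal/mol; for a step whose class is not counted, that gives: electronic reaction energy plus 4.5 kcal/mol, margin 1.1 kcal/mol. That count is mostly of cycloadditions, though, and a whole class of any kind can lie outside its margin. +4.1 kcal/mol is the median correction of 85 counted steps of this one class; four in five of them lie from +3.5 kcal/mol to +5.0 kcal/mol; this step lies inside that range. The finer rule puts the reaction energy with zero-point energy of a further step of the class at its electronic reaction energy plus 4.1 kcal/mol, margin 0.9 kcal/mol, as far as that range reaches from the median; neither margin says how accurate a reaction energy is at this level: each measures the spread of the correction. The coarser rule, worked on this step, gives -25.7 kcal/mol where the calculation has -26.4 kcal/mol: 0.7 kcal/mol apart, inside the coarser rule's margin of 1.1 kcal/mol. By the class's rule the estimate is -30.2 kcal/mol plus 4.1 kcal/mol, or -26.1 kcal/mol: a gap of 0.3 kcal/mol to the computed -26.4 kcal/mol, inside that rule's margin of 0.9 kcal/mol; here the class's rule comes nearer.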